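The groups at the reacting atoms can be read straight off the drawing: `C/[N:1]=[N+:3](\C)[N-:8]C(=O)C(F)(F)F.[CH:4]#[CH:7]>>C[N:1]1[N:3](C)[N:8](C(=O)C(F)(F)F)[CH:7]=[CH:4]1`. The step drawn here, read from left to right, is a 1,3-dipolar cycloaddition of an azimine to an alkyne. The first molecule is an open chain of three nitrogens, N1, N3 and N8. N1 carries a methyl group and is double-bonded to N3. N3, the central nitrogen, carries a second methyl group and a formal positive charge. N8 carries the formal negative charge and a trifluoroacetyl group, bonded through its carbonyl carbon, whose other substituent is a trifluoromethyl group. The second molecule is ethyne, the bare alkyne, with one hydrogen on each of C4 and C7 and a triple bond between them. With no substituent on the alkyne, C4 and C7 are alike as drawn. Two bonds form: N1-C4 and N8-C7. N1-N3 drops to a single bond, and C4-C7 is drawn as a double bond in the product. The product is a neutral five-membered ring of N1, N3, N8, C7 and C4, with no formal charge left on N3 or N8. Barriers are heights above the separated molecules; the structures are the gas-phase ones throughout, and a solvent model is laid on them in single-point calculations; barriers are told in electronic energy, at B3LYP-D3(BJ)/def2-SVP. This step has a barrier of 11.8 kcal/mol in a conductor-like polarizable continuum model of acetonitrile and one of 10.2 kcal/mol in the SMD (solvation model based on density) continuum model of acetonitrile, a shift of -1.6 kcal/mol with the change of model. With 418 steps of this class counted, the barrier shifts by a median of -1.0 kcal/mol, in eight of ten steps by -1.5 kcal/mol to -0.5 kcal/mol; this step belongs to those counted and lies below that span. If a further step of this class is in question, its barrier in the conductor-like model of acetonitrile less 1.0 kcal/mol stands for the one in the SMD model of acetonitrile, plus or minus 0.5 kcal/mol (so far does the span reach from its median); that margin is on the change of model alone. Carried out on this step, the rule gives 11.8 kcal/mol less 1.0 kcal/mol, that is 10.8 kcal/mol, while the SMD model of acetonitrile gives 10.2 kcal/mol; the two lie 0.6 kcal/mol apart, outside the margin; without the 1.0 kcal/mol of the rule the gap is 1.6 kcal/mol.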